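How high is the barrier of this step, and how far does the number differ from one level of theory to another on the same optimised structures?

The reaction as drawn is `C/[CH:3]=[CH:5]/[CH:1]=[CH:6]/COC/[CH:7]=[CH:2]/C>>C[C@@H:3]1[CH:5]=[CH:1][C@@H:6]2COC[C@@H:7]2[C@H:2]1C`. A methyl group sits on C3, and C3-C5 is drawn double. C5 is joined by a single bond to C1, and C1-C6 is drawn double, with C5 and C1 bearing only hydrogen. C6 carries a methylene group, which leads through one oxygen atom to a second methylene group on C7. C2-C7 is drawn double, and C2 carries the other methyl group. In the product, C3-C2 and C6-C7 are new bonds. C5-C1 rises to a double bond, while C3-C5, C1-C6 and C2-C7 each drop to a single bond. The drawn product holds a six-membered ring of C3, C5, C1, C6, C7 and C2, fused to a five-membered ring that contains the oxygen atom. The step drawn here, read from left to right, is an intramolecular Diels-Alder reaction.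

The saddle point and the minima on both sides were optimised at B3LYP-D3(BJ)/def2-SVP, and every other level here is a single point on those geometries. The ring fusion at the saddle point is cis. What barrier does the step have at the level of the geometry? What does each other level give for the barrier and for the reaction energy, and what is the shift in the barrier?

Unless the sentence names something else, read every energy as electronic energy at B3LYP-D3(BJ)/def2-SVP in the gas phase and every barrier as measured from the reactant at its lowest located minimum. At the geometry's own level, the step has a barrier that comes to 25.1 kcal/mol above the reactant at its lowest located minimum, in electronic energy at B3LYP-D3(BJ)/def2-SVP in the gas phase. From end to end, the calculation finds a reaction energy that comes to -31.8 kcal/mol between the reactant and the product, each at its lowest located minimum, in electronic energy at B3LYP-D3(BJ)/def2-SVP in the gas phase.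

The basis set stays the same in the next level, B3LYP/def2-SVP. Here the step has a barrier that comes to 32.7 kcal/mol above the reactant at its lowest located minimum, in electronic energy at B3LYP/def2-SVP//B3LYP-D3(BJ)/def2-SVP in the gas phase. Its overall change is a reaction energy that comes to -25.1 kcal/mol between the reactant and the product, each at its lowest located minimum, in electronic energy at B3LYP/def2-SVP//B3LYP-D3(BJ)/def2-SVP in the gas phase. As for the shift, in electronic energy in the gas phase, the change from B3LYP-D3(BJ)/def2-SVP to B3LYP/def2-SVP//B3LYP-D3(BJ)/def2-SVP raises the barrier, counted from the reactant at its lowest located minimum, by 7.6 kcal/mol.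

A change of basis set leads to B3LYP-D3(BJ)/def2-TZVP. The saddle point now lies at a barrier that comes to 27.2 kcal/mol above the reactant at its lowest located minimum, in electronic energy at B3LYP-D3(BJ)/def2-TZVP//B3LYP-D3(BJ)/def2-SVP in the gas phase. The step as a whole shows a reaction energy that comes to -26.7 kcal/mol between the reactant and the product, each at its lowest located minimum, in electronic energy at B3LYP-D3(BJ)/def2-TZVP//B3LYP-D3(BJ)/def2-SVP in the gas phase. For this pair of levels, in electronic energy in the gas phase, the change from B3LYP-D3(BJ)/def2-SVP to B3LYP-D3(BJ)/def2-TZVP//B3LYP-D3(BJ)/def2-SVP raises the barrier, counted from the reactant at its lowest located minimum, by 2.1 kcal/mol.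

Another functional enters with PBE0-D3(BJ)/def2-SVP. Its single points yield a barrier that comes to 23.1 kcal/mol above the reactant at its lowest located minimum, in electronic energy at PBE0-D3(BJ)/def2-SVP//B3LYP-D3(BJ)/def2-SVP in the gas phase. Product and reactant are separated by a reaction energy that comes to -41.9 kcal/mol between the reactant and the product, each at its lowest located minimum, in electronic energy at PBE0-D3(BJ)/def2-SVP//B3LYP-D3(BJ)/def2-SVP in the gas phase. Set against the geometry's own level, in electronic energy in the gas phase, the change from B3LYP-D3(BJ)/def2-SVP to PBE0-D3(BJ)/def2-SVP//B3LYP-D3(BJ)/def2-SVP lowers the barrier, counted from the reactant at its lowest located minimum, by 2.0 kcal/mol.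

The same functional on the other basis set is PBE0-D3(BJ)/def2-TZVP. The calculation here arrives at a barrier that comes to 24.4 kcal/mol above the reactant at its lowest located minimum, in electronic energy at PBE0-D3(BJ)/def2-TZVP//B3LYP-D3(BJ)/def2-SVP in the gas phase. For the full step there is a reaction energy that comes to -38.3 kcal/mol between the reactant and the product, each at its lowest located minimum, in electronic energy at PBE0-D3(BJ)/def2-TZVP//B3LYP-D3(BJ)/def2-SVP in the gas phase. On the shift, in electronic energy in the gas phase, the change from B3LYP-D3(BJ)/def2-SVP to PBE0-D3(BJ)/def2-TZVP//B3LYP-D3(BJ)/def2-SVP moves the barrier, counted from the reactant at its lowest located minimum, by 0.7 kcal/mol: the two values count as about the same.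

The remaining level is ωB97X-D/def2-SVP. It assigns the step a barrier that comes to 28.6 kcal/mol above the reactant at its lowest located minimum, in electronic energy at ωB97X-D/def2-SVP//B3LYP-D3(BJ)/def2-SVP in the gas phase. Its figure for the whole step is a reaction energy that comes to -40.7 kcal/mol between the reactant and the product, each at its lowest located minimum, in electronic energy at ωB97X-D/def2-SVP//B3LYP-D3(BJ)/def2-SVP in the gas phase. Finally, in electronic energy in the gas phase, the change from B3LYP-D3(BJ)/def2-SVP to ωB97X-D/def2-SVP//B3LYP-D3(BJ)/def2-SVP raises the barrier, counted from the reactant at its lowest located minimum, by 3.5 kcal/mol.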